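`CC(=O)/[CH:9]=[N+:7](/C)[O-:6].C[C:5]#[C:3]C(F)(F)F`

I start with the ring. At the saddle point the reacting atoms C9, N7, O6, C3 and C5 close a ring of five atoms, with the acetyl carbonyl group s-trans to the reacting C9-N7 double bond. Let me lay out where these atoms come from.

One partner is `CC(=O)/[CH:9]=[N+:7](/C)[O-:6]`. It holds C9, N7 and O6 in a row. C9 bears an acetyl group and one hydrogen. N7 carries a methyl group and a formal positive charge. O6 carries the formal negative charge.

The other partner is `C[C:5]#[C:3]C(F)(F)F`. C5 bears a methyl group. C3 bears the trifluoromethyl group.

Now I join the ends. C9-C5 forms. O6-C3 forms. That makes two new bonds. C9-N7 drops to a single bond. C5-C3 was drawn triple and is drawn double in `CC(=O)[C@@H:9]1[N:7](C)[O:6][C:3](C(F)(F)F)=[C:5]1C`. The product has a ring as drawn, with the trifluoromethyl group on the carbon next to oxygen. The step is clear to me.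

The saddle point and the minima on both sides of it were optimised at B3LYP-D3(BJ)/def2-SVP. All other levels are single points on those geometries.

What is open? How high is the barrier at the geometry's own level? What does each other level give for it? How far, and which way, does each differ from the first?

I need a convention before any energy: unless something else is named, an energy here is an electronic energy at B3LYP-D3(BJ)/def2-SVP in the gas phase, and a barrier is counted from the complex of the two partners.

The climb from the complex comes out as a 16.5 kcal/mol barrier in electronic energy above the complex of the two partners at B3LYP-D3(BJ)/def2-SVP in the gas phase.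

Next I take the other levels by name, one at a time. With the first of them I find a 17.3 kcal/mol barrier in electronic energy above the complex of the two partners at M06-2X/6-311+G(d,p)//B3LYP-D3(BJ)/def2-SVP in the gas phase. Then comes a 14.1 kcal/mol barrier in electronic energy above the complex of the two partners at PBE0-D3(BJ)/def2-SVP//B3LYP-D3(BJ)/def2-SVP in the gas phase. The same name with the triple-zeta basis set yields a 15.8 kcal/mol barrier in electronic energy above the complex of the two partners at PBE0-D3(BJ)/def2-TZVP//B3LYP-D3(BJ)/def2-SVP in the gas phase. The next level returns an 18.9 kcal/mol barrier in electronic energy above the complex of the two partners at ωB97X-D/6-311+G(d,p)//B3LYP-D3(BJ)/def2-SVP in the gas phase. Its partner in the split-valence basis set has a 17.3 kcal/mol barrier in electronic energy above the complex of the two partners at ωB97X-D/def2-SVP//B3LYP-D3(BJ)/def2-SVP in the gas phase.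

The barriers are told. Now the shifts, in the same order.

Going from B3LYP-D3(BJ)/def2-SVP to M06-2X/6-311+G(d,p)//B3LYP-D3(BJ)/def2-SVP, in electronic energy in the gas phase, moves the barrier, counted from the complex of the two partners, by 0.8 kcal/mol, which counts as about the same.

Going from B3LYP-D3(BJ)/def2-SVP to PBE0-D3(BJ)/def2-SVP//B3LYP-D3(BJ)/def2-SVP, in electronic energy in the gas phase, lowers the barrier, counted from the complex of the two partners, by 2.4 kcal/mol.

Going from B3LYP-D3(BJ)/def2-SVP to PBE0-D3(BJ)/def2-TZVP//B3LYP-D3(BJ)/def2-SVP, in electronic energy in the gas phase, moves the barrier, counted from the complex of the two partners, by 0.7 kcal/mol, which counts as about the same.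

Going from B3LYP-D3(BJ)/def2-SVP to ωB97X-D/6-311+G(d,p)//B3LYP-D3(BJ)/def2-SVP, in electronic energy in the gas phase, raises the barrier, counted from the complex of the two partners, by 2.5 kcal/mol.

Going from B3LYP-D3(BJ)/def2-SVP to ωB97X-D/def2-SVP//B3LYP-D3(BJ)/def2-SVP, in electronic energy in the gas phase, moves the barrier, counted from the complex of the two partners, by 0.9 kcal/mol, which counts as about the same.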